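`C[C@@H:5]1[C:3](F)=[CH:7][CH2:6][S:4]1(=O)=O>>C/[CH:5]=[C:3](\F)[CH:7]=[CH2:6].O=[S:4]=O`

`C[C@@H:5]1[C:3](Cl)=[CH:7][CH2:6][S:4]1(=O)=O>>C/[CH:5]=[C:3](\Cl)[CH:7]=[CH2:6].O=[S:4]=O`

One class holds both reactions shown: taken from left to right as drawn, either one is a cheletropic loss of sulfur dioxide from a 3-sulfolene to a diene.

Same in the fluoro member and the chloro member: the left-hand side is a single molecule, a five-membered ring. In it, S4 holds two oxygens and is bonded to C5 and C6, C5 carries a methyl group, and C3 and C7 share the ring double bond. The right-hand side is two molecules: the open-chain diene C5, C3, C7, C6, and sulfur dioxide, made of S4 and its two oxygens. Gone on the right: C5-S4 and C6-S4 break, which opens the ring. C3-C7 drops to a single bond. New on the right: C5-C3 rises to a double bond, and C7-C6 rises to a double bond. The one changed group is the halogen, fluorine in the fluoro member and chlorine in the chloro member. On each side it sits directly on C3, an atom whose bonds change.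

One definition serves both members: right-hand side less left-hand side, taken between the separate, relaxed molecules of the two sides; lower means more negative or less positive, and a lower member is named only where the two differ by more than 1.0 kcal/mol; neither the kind of energy nor the medium changes: each number is an electronic reaction energy in the gas phase; the structures of reactants and products were optimised once, at B3LYP-D3(BJ)/def2-SVP, and both levels use them. For the reaction energy at B3LYP/def2-SVP the calculation returns -3.5 kcal/mol for the fluoro member and -1.9 kcal/mol for the chloro member: a difference of 1.6 kcal/mol, and the fluoro member lies lower. At B3LYP-D3(BJ)/def2-SVP the fluoro member shows a reaction energy of 4.4 kcal/mol, the chloro member one of 6.0 kcal/mol; the two differ by 1.6 kcal/mol, with the fluoro member the lower. On paper, the chloro member's reaction forwards and the fluoro member's backwards add up to an exchange, whose energy is the chloro member's reaction energy less the fluoro member's. On going from B3LYP/def2-SVP to B3LYP-D3(BJ)/def2-SVP the reaction energy of the fluoro member shifts by +7.9 kcal/mol, the one of the chloro member by +7.9 kcal/mol: the difference stays at +1.6 kcal/mol, the same to the tenth. In this class, where 397 pairs of 293 reactions are counted, by size, reaction energies shift by 7.8 kcal/mol in the median and differences change by 0.3 kcal/mol; eight in ten differences change by no more than 0.9 kcal/mol; a lower member can be named at B3LYP/def2-SVP in 300 pairs: at B3LYP-D3(BJ)/def2-SVP the same member is lower in 284, the other in none, and the call is too close in 16; this pair was itself counted. If a further pair from the class is to be judged, the difference at B3LYP-D3(BJ)/def2-SVP can be put equal to the one at B3LYP/def2-SVP, a rule that is off by 0.9 kcal/mol or less eight times out of ten; in 284 of the 300 ranked pairs the lower member stays the same; single reaction energies are shifted at least twice as much, 7.8 kcal/mol against 0.3 kcal/mol in the median; the 0.9 kcal/mol reflects how the differences scatter, not how accurate either level is. In this pair the difference is the same to the tenth at both settings, within the rule's 0.9 kcal/mol; at B3LYP/def2-SVP as at B3LYP-D3(BJ)/def2-SVP, the lower reaction energy belongs to the fluoro member.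

How often such an estimate holds was counted on some computed cases of the class; for further cases it may hold less often.

With the geometries unchanged, a better level, ωB97M-V/def2-TZVP, gives reaction energies of +13.9 kcal/mol for the fluoro member and +15.4 kcal/mol for the chloro member.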